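Notes to self on this step: `[Cl-:6].CC(C)[CH2:1][S+:3](C)C>>CC(C)[CH2:1][Cl:6].C[S:3]C`.

On seeing these structures, the forecaster thought that chloride would attack C1 from the side opposite the sulfur. As drawn, from left to right, this step is a bimolecular nucleophilic substitution at an onium salt by an anion. Partner A is `[Cl-:6]`, which bears Cl6, and partner B is `CC(C)[CH2:1][S+:3](C)C`, which bears C1 and S3.

Reading the drawing first. C1 is a methylene carbon, joined on one side to a carbon that carries two methyl groups and on the other to S3. S3 carries the positive charge and two methyl groups besides C1. Cl6-C1 forms and C1-S3 breaks. The left side is an anion and a cation, and the right side is two neutral molecules, with dimethyl sulfide as the one that leaves.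

Now the forecast, in the order it went. The forecaster reasoned that the sulfur end would make an excellent leaving group because its positive charge would be neutralized as the bond broke. It judged chloride to be a moderate nucleophile. From those two points the forecaster expected a roughly balanced transition state. C1-S3 should be stretched appreciably there, and Cl6-C1 should still be long. The forecaster concluded that the transition state would sit in the middle of the path and be central. For the barrier, the forecaster thought that bringing two species together should add to the cost, and that the branching next to C1 should add a little too.

Now the calculation, starting with the shape of the path. The path has a single stage.

Geometry next, beginning with the bond that goes. Partner B starts with a C1-S3 distance of 1.84 Å at the reactant end of the path. The optimised saddle point has a C1-S3 distance of 2.61 Å at the transition state. The forecast of 2.40 Å for C1-S3 proved 0.21 Å too short.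

For the forming bond the calculation has a Cl6-C1 distance of 1.84 Å at the product end of the path and a Cl6-C1 distance of 2.39 Å at the transition state. The forecast of 2.45 Å for Cl6-C1 proved 0.06 Å too long, which counts as a hit.

Lengths alone leave the bonding open, so I turn to that: by bond order is meant the Wiberg bond order in the IAO basis, by charge the IAO charge, at B3LYP-D3(BJ)/ma-def2-SVP (with p functions on hydrogen). The saddle point carries Cl6-C1 with a bond order of 0.45 at the transition state and C1-S3 with a bond order of 0.31. Cl6-C1 stands at 47% of its change in bond order, and C1-S3 stands at 68% of its change in bond order. The two forming and breaking bonds have made 57% of their change in bond order on average, and the computed structure comes with a synchronicity of 0.82 at the transition state. The blind forecast that the transition state would be central holds: the transition state is central.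

Where has the charge gone? Chloride shows a charge of -0.95 e on Cl6 at the reactant end of the path and a charge of -0.65 e on Cl6 at the transition state. The sulfur shows a charge of 0.71 e on S3 at the reactant end of the path and a charge of 0.23 e on S3 at the transition state. The carbon in the middle shows a charge of -0.32 e on C1 at the reactant end of the path and a charge of -0.09 e on C1 at the transition state. Counted by molecule, partner A has given up 0.35 e of charge at the transition state, and partner B has taken up 0.35 e of charge at the transition state.

Last come the energies. Energies are given in free energy (harmonic, 1 M) at ωB97M-V/def2-TZVP//B3LYP-D3(BJ)/ma-def2-SVP (with p functions on hydrogen) in a conductor-like polarizable continuum model of acetonitrile and a barrier is counted from the separated molecules, unless something else is named; the geometries were optimised in that medium too.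

What does it cost to bring each partner into its saddle-point shape? The electronic distortion energy of partner B at B3LYP-D3(BJ)/ma-def2-SVP (with p functions on hydrogen) in a conductor-like polarizable continuum model of acetonitrile, 34.9 kcal/mol, is larger than that of partner A, 0.0 kcal/mol. The 0.0 kcal/mol of electronic energy to distort partner A, the 34.9 kcal/mol of electronic energy to distort partner B and the electronic interaction energy of -12.5 kcal/mol between them add up to the barrier of 22.4 kcal/mol in electronic energy above the separated molecules at B3LYP-D3(BJ)/ma-def2-SVP (with p functions on hydrogen) in a conductor-like polarizable continuum model of acetonitrile.

Across the whole step, the calculation has a reaction energy that comes to -3.1 kcal/mol in free energy (harmonic, 1 M) between the separate, relaxed molecules of the two sides at ωB97M-V/def2-TZVP//B3LYP-D3(BJ)/ma-def2-SVP (with p functions on hydrogen) in a conductor-like polarizable continuum model of acetonitrile.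

The climb itself comes out as a barrier of 27.4 kcal/mol in free energy (harmonic, 1 M) above the separated molecules at ωB97M-V/def2-TZVP//B3LYP-D3(BJ)/ma-def2-SVP (with p functions on hydrogen) in a conductor-like polarizable continuum model of acetonitrile. The blind forecast of 18.0 kcal/mol for the barrier in free energy (harmonic, 1 M) above the separated molecules at ωB97M-V/def2-TZVP//B3LYP-D3(BJ)/ma-def2-SVP (with p functions on hydrogen) in a conductor-like polarizable continuum model of acetonitrile proved 9.4 kcal/mol too low.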